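The dipole `C=C/[CH:4]=[N+:1](\[CH2-:5])C` bears a vinyl group on C4 and a methyl group on N1, and C5 is a bare methylene end. The alkene `[CH2:8]=[CH:2]C(F)(F)F` bears a trifluoromethyl group on C2, and `[CH2:8]=[CH:2]CC#N` bears a cyanomethyl group on that atom; C8 is a methylene end in both. The step is drawn as `C=C/[CH:4]=[N+:1](/C)[CH2-:5].FC(F)(F)[CH:2]=[CH2:8]>>C=C[C@H:4]1[N:1](C)[CH2:5][C@H:2](C(F)(F)F)[CH2:8]1`. C4-C8 and C5-C2 form and a ring of five atoms closes, while C8-C2 and C4-N1 each drop to a single bond. The varied group sits directly on C2, an atom of a forming bond. In the trifluoromethyl group three fluorines stand on the carbon bound to C2; in the cyanomethyl group a methylene carbon stands between C2 and the cyano group.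

The forecaster pictured C4 and C5 as electron-rich, and it reasoned that a better acceptor of electron density would have the lower barrier. The forecaster reasoned that a cyano group behind a methylene carbon would act only inductively. It reasoned that three fluorines so close to C2 would stabilise the polarised transition state more effectively. The forecaster expected the trifluoromethyl alkene to have the lower barrier, and it guessed the size of the gap as well.

What follows is electronic energy at ωB97M-V/def2-TZVP on geometries from B3LYP-D3(BJ)/def2-SVP in the gas phase, with each barrier counted from the separated molecules, wherever nothing else is named. On the direction of the effect, the blind forecast that the trifluoromethyl member would have the lower barrier holds: the barrier in electronic energy above the separated molecules at ωB97M-V/def2-TZVP//B3LYP-D3(BJ)/def2-SVP in the gas phase for the trifluoromethyl member, -4.3 kcal/mol, is lower than that for the cyanomethyl member, -0.4 kcal/mol. The blind forecast of 2.5 kcal/mol for the gap by which the trifluoromethyl member would lie below the other, both barriers taken in electronic energy above the separated molecules at ωB97M-V/def2-TZVP//B3LYP-D3(BJ)/def2-SVP in the gas phase, came out 1.4 kcal/mol too small, which counts as a hit. Stated from one member to the other, the barrier in electronic energy above the separated molecules at ωB97M-V/def2-TZVP//B3LYP-D3(BJ)/def2-SVP in the gas phase of the cyanomethyl member lies 3.9 kcal/mol above that of the trifluoromethyl member.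

The next bond to ask about is C5-C2, which ends on the atom with the varied group. By bond order is meant the Wiberg bond order in the IAO basis, by charge the IAO charge, at B3LYP-D3(BJ)/def2-SVP. In the calculation, the share of its change in bond order that C5-C2 has made at the transition state of the trifluoromethyl member, 22%, is smaller than that at the transition state of the cyanomethyl member, 29%. For the carbon at the end of that bond, the charge on C2 at the transition state of the trifluoromethyl member, -0.23 e, is more negative than that at the transition state of the cyanomethyl member, -0.16 e. The other alkene carbon carries -0.30 e on C8 at the transition state of the trifluoromethyl member and -0.32 e on C8 at the transition state of the cyanomethyl member. Within the trifluoromethyl member, C5-C2 and C4-C8 are about equally far along at the transition state of the trifluoromethyl member. The two members are about the same in the share of its change in bond order that C4-C8 has made, the charge on C4 and the charge on C5, all at the transition state. The transition state is early in both members.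

The step ends at `C=C[C@@H]1C[C@@H](C(F)(F)F)CN1C` and `C=C[C@H]1C[C@H](CC#N)CN1C`, and the reaction energy in electronic energy between the separate, relaxed molecules of the two sides at ωB97M-V/def2-TZVP//B3LYP-D3(BJ)/def2-SVP in the gas phase for the trifluoromethyl member, -73.3 kcal/mol, is lower than that for the cyanomethyl member, -69.8 kcal/mol. A second pair of barriers remains. The barrier in electronic energy above the separated molecules at B3LYP-D3(BJ)/def2-SVP in the gas phase for the trifluoromethyl member, -7.5 kcal/mol, is lower than that for the cyanomethyl member, -2.9 kcal/mol.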